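`C/C=[C:2](/[NH2+:6]c1ccc(Cl)cc1)[O-:4].[OH2:1]`

The to-do list for this step: H6-O1 forms, O4-H1 forms, H6-N6 breaks, O1-H1 breaks. Drawn out, the reaction is `C/C=[C:2](/[NH2+:6]c1ccc(Cl)cc1)[O-:4].[OH2:1]>>C/C=[C:2](/[NH:6]c1ccc(Cl)cc1)[OH:4].[OH2:1]`.

Read the left side the way you would read any structure in a notebook. C2 carries three things: O4, N6 and a double bond to the carbon that bears the methyl group. O4 has a formal negative charge and no hydrogen on it. N6 has a formal positive charge, and it carries H6, a second hydrogen and a benzene ring with chlorine para to N6. The two charges therefore sit on two atoms bonded to the same carbon, C2. The partner is one water molecule: O1 with H1 and a second hydrogen.

Now the right side. Both formal charges are gone. O4 carries the former H1, and N6 has one hydrogen and the ring. The carbon-carbon double bond at C2 is drawn as before, and the ring and the methyl group appear nowhere among the bonds that change. There is again one water molecule on the right, but one of its hydrogens has been exchanged: O1 now has the former H6 where it had H1.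

The hydrogens are worth a second look, because they tell you what the water does. The hydrogen that arrives on O4 is a different one from the hydrogen that comes off N6. H6 goes to the water, and the water passes H1 on to O4. The oxygen of the water is the same atom on both sides, so the water comes out of the step as water.

As drawn, from left to right, this step is a proton transfer step of an addition of a nitrogen nucleophile to a heterocumulene (the proton moves in the zwitterion over one relay molecule).

What I want from the calculation is plain enough. How high is the climb for this step? Where on the path does the top lie? What do the four bonds look like there? Do the bonds change together or one after the other? And how do the two ends of the path stand relative to each other?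

Some ground rules come ahead of any number. Unless something else is named, an energy here is an electronic energy at B3LYP-D3(BJ)/ma-def2-SVP (with p functions on hydrogen) in a conductor-like polarizable continuum model of water, and a barrier is counted from the complex of the two partners; the geometries were optimised in that medium too. By bond order is meant the Wiberg bond order in the IAO basis, by charge the IAO charge.

The atoms to watch along the path are H1 and H6, each with an old partner and a new one. For H1 those are O1 and O4; for H6 they are N6 and O1. Four distances and four bond orders then describe any point you care to stop at.

At 4% of the stretch of the path in which the bonds change the electronic energy at B3LYP-D3(BJ)/ma-def2-SVP (with p functions on hydrogen) in a conductor-like polarizable continuum model of water is 1.5 kcal/mol above the complex of the two partners, with H6-O1 at 1.72 Å (bond order 0.12), O4-H1 at 1.63 Å (0.16), H6-N6 at 1.05 Å (0.75), O1-H1 at 1.00 Å (0.71).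

Keep those values at hand, then turn to the top of the climb. How high is it? The calculation gives a 7.8 kcal/mol barrier in electronic energy above the complex of the two partners at B3LYP-D3(BJ)/ma-def2-SVP (with p functions on hydrogen) in a conductor-like polarizable continuum model of water. Beside it stands a 9.3 kcal/mol barrier in electronic energy above the complex of the two partners at ωB97M-V/def2-TZVP//B3LYP-D3(BJ)/ma-def2-SVP (with p functions on hydrogen) in a conductor-like polarizable continuum model of water.

Where on the path does that top sit? The transition state lies at 42% of the stretch of the path in which the bonds change, and judged by how far the bond changes have come, the transition state is central.

Now the same four bonds at that spot, read in the same order as before. At 42% of the stretch of the path in which the bonds change the electronic energy at B3LYP-D3(BJ)/ma-def2-SVP (with p functions on hydrogen) in a conductor-like polarizable continuum model of water is 7.8 kcal/mol above the complex of the two partners, with H6-O1 at 1.36 Å (bond order 0.32), O4-H1 at 1.18 Å (0.47), H6-N6 at 1.18 Å (0.56), O1-H1 at 1.25 Å (0.41).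

On to the question of timing. Take the pair at H1, O1-H1 and O4-H1. Along the path O4-H1 and O1-H1 change together. The midpoints of that pair are these: O1-H1 reaches half of its change at 41% of the stretch of the path in which the bonds change, and O4-H1 reaches half of its change at 41% of that stretch.

The pair at H6 comes next, with N6 on one side and O1 on the other. H6-N6 reaches half of its change at 49% of that stretch, and H6-O1 reaches half of its change at 48% of that stretch.

Past the top, look at the same four bonds again, and check which atom each hydrogen now sits closest to. At 99% of the stretch of the path in which the bonds change the electronic energy at B3LYP-D3(BJ)/ma-def2-SVP (with p functions on hydrogen) in a conductor-like polarizable continuum model of water is 7.3 kcal/mol below the complex of the two partners, with H6-O1 at 0.98 Å (bond order 0.77), O4-H1 at 0.99 Å (0.74), H6-N6 at 1.91 Å (0.10), O1-H1 at 1.74 Å (0.12). At 99% of that stretch the path is not yet at its end: the energy there lies 3.4 kcal/mol above the minimum at the product end of the path. The step as a whole has a reaction energy in electronic energy between the minima at the two ends of the path at B3LYP-D3(BJ)/ma-def2-SVP (with p functions on hydrogen) in a conductor-like polarizable continuum model of water that comes to -10.7 kcal/mol.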